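Start with what is drawn. The reactant `[H]/[N:1]=[C:5](\N)O[CH2:8][C:7](=O)O` has a central carbon, C5, that carries three heteroatoms: an imine nitrogen N1 with its one hydrogen, an amino group and an ether oxygen. That oxygen is bonded to the methylene carbon C8, and C8 carries the carboxylic acid carbon C7. In the labelling of the other channel, `[H]/N=[C:5](/O[CH2:8][C:7](=O)O)[NH2:2]`, the amino nitrogen is N2.

Two reactions are on record for this molecule. Both make a three-membered ring of C5, the ether oxygen and C8, and both hand the acid carbon to a nitrogen. In channel 1, `[H]/[N:1]=[C:5](\N)O[CH2:8][C:7](=O)O>>N[C:5]1([NH:1][C:7](=O)O)O[CH2:8]1`, C8-C5 forms, C7-N1 forms and C8-C7 breaks, while C5-N1 drops to a single bond. The product is one molecule, an oxirane whose ring carbon C5 keeps the amino group and bears the new carbamic acid nitrogen. In channel 2, `[H]/N=[C:5](/O[CH2:8][C:7](=O)O)[NH2:2]>>[H]/N=[C:5]1/O[CH2:8]1.O=[C:7](O)[NH2:2]`, C8-C5 forms, C7-N2 forms, C8-C7 breaks and C5-N2 breaks. The amino group leaves with the acid carbon as `NC(=O)O`, and what remains is `[H]/N=C1\CO1`, a three-membered ring with the imine outside it. In each channel the reacting atoms make a ring of four at the transition state.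

What would one say from the drawings alone? The forecaster reasoned that channel 1 only has to saturate the imine bond while the acid carbon goes to the imine nitrogen. It thought that channel 2 asks for an extra bond to be cut at the same moment, with the amino group expelled from the central carbon. The forecaster judged that a small ring with a trigonal carbon in it would be the costlier one to build, and that splitting into two molecules would help the products only somewhat. The forecaster expected that channel 1 would have the lower barrier by a clear margin.

Now the two saddle points, geometry before anything else. For channel 1 the calculation gives 2.00 Å for C8-C5 and 1.44 Å for C7-N1 and 2.29 Å for C8-C7 at the transition state of channel 1. For channel 2 it gives 1.82 Å for C8-C5 and 1.49 Å for C7-N2 and 2.41 Å for C8-C7 and 1.65 Å for C5-N2 at the transition state of channel 2. On the ring-closing bond side by side: C8-C5 at the transition state of channel 1, 2.00 Å, is longer than that bond at the transition state of channel 2, 1.82 Å. On the carbon-carbon bond that is given up: C8-C7 at the transition state of channel 2, 2.41 Å, is longer than that bond at the transition state of channel 1, 2.29 Å.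

Lengths alone do not tell how much bonding is there, and for that the bond orders are of Wiberg's kind, in the IAO basis, at B3LYP-D3(BJ)/def2-SVP on the data set's geometries. In channel 1, C7-N1 has made 82% of its change in bond order at the transition state of channel 1, C8-C7 has made 75% of its change in bond order, and C8-C5 has made 33% of its change in bond order. The calculation adds that C7-N1 is further along than C8-C5 at the transition state of channel 1, and the transition state of channel 1 is late. In channel 2, C8-C7 has made 80% of its change in bond order at the transition state of channel 2, C7-N2 has made 71% of its change in bond order, and C5-N2 has made 44% of its change in bond order. For the ring closure there, C8-C5 has made 42% of its change in bond order, and C5-N2 and C8-C5 are about equally far along at the transition state of channel 2. The calculation finds that the transition state of channel 2 is central.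

Then the energies, with the convention said once: what follows is electronic energy at B3LYP-D3/TZVP in the gas phase wherever nothing else is named, with each barrier counted from the reactant as the data set optimised it on its own. The energies are the RGD1 data set's own, at B3LYP-D3/TZVP; the set assigned each saddle point to its reaction with a trained classifier and reports no path followed from any of them at a DFT level; bond orders and charges are ours, at B3LYP-D3(BJ)/def2-SVP on the data set's geometries. On which barrier is which: the blind forecast that channel 1 would have the lower barrier holds: the barrier in electronic energy at B3LYP-D3/TZVP in the gas phase (above the reactant as the data set optimised it on its own) on channel 2, 98.6 kcal/mol, is higher than that on channel 1, 71.3 kcal/mol. The calculation finds that the barrier in electronic energy at B3LYP-D3/TZVP in the gas phase (above the reactant as the data set optimised it on its own) of channel 2 lies 27.3 kcal/mol above that of channel 1. On the size of that gap: the blind forecast of 8.0 kcal/mol for the gap by which channel 1 would lie below the other, both barriers taken in electronic energy at B3LYP-D3/TZVP in the gas phase (above the reactant as the data set optimised it on its own), came out 19.3 kcal/mol too small. With these numbers, channel 1 is favoured over channel 2, of the channels that the data set holds from this reactant. For the two product sides the calculation says that the reaction energy in electronic energy at B3LYP-D3/TZVP in the gas phase (between the molecules of the two sides, each as the data set optimised it on its own) on channel 1, 14.0 kcal/mol, is lower than that on channel 2, 40.1 kcal/mol.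

Which distance at the transition state goes with the barrier in these two channels? In this pair the lower barrier in electronic energy at B3LYP-D3/TZVP in the gas phase goes with the longer C8-C5 distance at the transition state.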